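`N#CC[C:6](CC#N)=[C:1]=O.[CH:5]#[CH:2]`

C6-C2 and C1-C5 are the two bonds that have to be made in `N#CC[C:6](CC#N)=[C:1]=O.[CH:5]#[CH:2]>>N#CC[C:6]1(CC#N)[C:1](=O)[CH:5]=[CH:2]1`, and no pair of atoms drawn as bonded on the left stands apart on the right. The step drawn here, read from left to right, is a [2+2] cycloaddition of a ketene with an alkyne to a cyclobutenone. Two molecules stand on the left. One, `N#CC[C:6](=[C:1]=O)CC#N`, is the ketene: C1 carries the oxygen atom by a double bond and is doubly bonded on its other side to C6, and C6 bears two cyanomethyl groups, each a methylene carbon with a cyano group at its end. The other, `[CH:5]#[CH:2]`, is acetylene, a chain of two carbons, C5 and C2, joined by a triple bond, with one hydrogen atom on each. A single molecule stands on the right, `N#CC[C:6]1(CC#N)[CH:2]=[CH:5][C:1]1=O`. Its ring has four members, running from C6 to C1, on to C5 and C2, and back to C6. C6-C1 drops to a single bond. C5-C2 drops to a double bond, the one carbon-carbon double bond of the ring. Outside the ring, C1 carries the oxygen atom as a carbonyl group, and the two cyanomethyl groups are the remaining neighbours of C6, which has four single bonds. The comparison is of electronic energies in the gas phase; one set of geometries, optimised at B3LYP-D3(BJ)/def2-SVP, serves both levels; a reaction energy is the difference between the separate, relaxed molecules of the two sides. This step's reaction energy is -48.0 kcal/mol at B3LYP-D3(BJ)/def2-SVP and -45.5 kcal/mol at ωB97M-V/def2-TZVP, a shift of +2.5 kcal/mol. In this class, with 76 steps counted, the shift has its median at +2.2 kcal/mol; +0.3 kcal/mol to +3.5 kcal/mol holds eight of ten; this step, one of those counted, lies inside that span. For a further step in this class, add 2.2 kcal/mol to the value at B3LYP-D3(BJ)/def2-SVP, and the result estimates that step's reaction energy at ωB97M-V/def2-TZVP, give or take 1.9 kcal/mol, that span's farthest reach from its median; what the margin covers is the shift's spread among the counted steps, not the error of either level. Worked on this step, -48.0 kcal/mol plus 2.2 kcal/mol makes -45.8 kcal/mol; the value computed at ωB97M-V/def2-TZVP is -45.5 kcal/mol; the two values lie 0.3 kcal/mol apart, inside the margin.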